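Question: for the transfer of two hydrogen atoms from `CCC` to `[H]/N=C(C)/C(C)=N/[H]`, which gives `C=CC` and `[H]/N=C(\C)C(C)N`, describe how the bonds change along the path, where the transition state lies and how high the barrier is.

The answer starts from the drawn structures, taken from `[H]/N=C(C)/[C:8](C)=[N:4]/[H].C[CH2:1][CH3:3]>>C[CH:1]=[CH2:3].[H]/N=C(\C)[CH:8](C)[NH2:4]`. In the three-carbon partner, C1 is the middle carbon: it carries a methyl group, the hydrogen H1 and the neighbour C3. C3 is an end carbon and carries H3. In the other partner, C8 is doubly bonded to N4, bears a methyl group, and is joined to a second carbon that has its own methyl group and its own double bond to nitrogen. N4 carries one hydrogen. Four bonds to hydrogen are involved. H1-C8 forms. H3-N4 forms. C1-H1 breaks. C3-H3 breaks. C1-C3 rises to a double bond, and C8-N4 drops to a single bond. The reacting atoms C1, C3, H3, N4, C8 and H1 make up a ring of six atoms at the transition state.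

What would one expect from these structures alone? The forecaster reasoned that no charge separation is needed in such a cyclic transfer, so the path should run in one stage with no minimum on the way. The forecaster argued that taking hydrogen from the alkane should cost more than adding it to the imine returns, and a late transition state was expected from that. On the sequence, the forecaster reasoned that H1 sits in the weaker bond on the secondary carbon and should move hydride-like to C8, helped by the methyl group on C1. It reasoned that H3 should move proton-like to N4 only once the imine unit had gained electron density, so C1-H1 was expected to change before H3-N4. The forecaster thought that strong alkane bonds and an acceptor that gives up conjugation should make the barrier high.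

Now the computed path, with two conventions. For all that comes next, energies are given in electronic energy at B3LYP-D3(BJ)/def2-SVP in the gas phase, unless something else is named, and a barrier is counted from the complex of the two partners. Also, by bond order is meant the Wiberg bond order in the IAO basis.

The reactant end of the stretch shows where the two hydrogens stand between their old and new partners: at 1% of the stretch of the path in which the bonds change the electronic energy at B3LYP-D3(BJ)/def2-SVP in the gas phase is 15.4 kcal/mol above the complex of the two partners, with H1-C8 at 1.95 Å (bond order 0.04), H3-N4 at 1.83 Å (0.07), C1-H1 at 1.10 Å (0.91), C3-H3 at 1.10 Å (0.89).

Next, the location of the saddle point: the transition state lies at 48% of the stretch of the path in which the bonds change. On its position, the blind forecast that the transition state would be late does not hold: judged by how far the bond changes have come, the transition state is central.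

How do the two transfers compare there? H3-N4 is further along than C1-H1 at the transition state. Regarding the sequence along the path, the blind forecast that C1-H1 would change before H3-N4 along the path has the calculation leaning against it: H3-N4 is ahead at the transition state, though not by enough on every measure for a firm call.

Beyond the saddle point the same four distances are the thing to look at once again: at 76% of the stretch of the path in which the bonds change the electronic energy at B3LYP-D3(BJ)/def2-SVP in the gas phase is 33.0 kcal/mol above the complex of the two partners, with H1-C8 at 1.12 Å (bond order 0.79), H3-N4 at 1.05 Å (0.85), C1-H1 at 1.70 Å (0.11), C3-H3 at 1.86 Å (0.07). The blind forecast that the path would run in one stage holds: the path has a single stage.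

What remains is the height of the climb. The calculation gives a barrier of 47.9 kcal/mol in electronic energy above the complex of the two partners at B3LYP-D3(BJ)/def2-SVP in the gas phase. A single-point energy on the same geometry yields a barrier of 55.8 kcal/mol in electronic energy above the complex of the two partners at ωB97M-V/def2-TZVP//B3LYP-D3(BJ)/def2-SVP in the gas phase. As for the height, the blind forecast of 50.0 kcal/mol for the barrier in electronic energy above the complex of the two partners at B3LYP-D3(BJ)/def2-SVP in the gas phase was 2.1 kcal/mol too high.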